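In the reactant `[H]/N=[C:6](/NCC)[C:3]#[N:8]`, the central carbon C6 carries three groups: an imine nitrogen with its hydrogen, an ethylamino group, and the cyano group, which is attached through its carbon C3. The cyano nitrogen N8 sits at the outer end of the triple bond and has no partner other than C3. In the product `CCN[C:6](=N)[N+:8]#[C-:3]`, the imine and the ethylamino group remain on C6 as drawn, while the two-atom unit is attached the other way round: N8 is bound to C6 and bears a formal positive charge, and C3 is terminal with a formal negative charge. The whole change reads `[H]/N=[C:6](/NCC)[C:3]#[N:8]>>CCN[C:6](=N)[N+:8]#[C-:3]`.

Two bonds are involved. C6-C3 breaks, and C6-N8 forms. The triple bond of the migrating unit is drawn triple on both sides, and nothing else in the skeleton is touched. The step is thus a turning round of one diatomic unit on a single carbon centre within one molecule.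

The saddle point and the minima on both sides of it were optimised at B3LYP-D3(BJ)/def2-SVP in the gas phase; every other level discussed below is a single point on those structures. What is open can be put as questions. How high is the barrier for this turning round at the geometry's own level? What do the other three levels give for it, and for the energy separating the two isomers? By how much does each of them differ from the level of the geometry?

On conventions, energies are given in electronic energy at B3LYP-D3(BJ)/def2-SVP in the gas phase, unless something else is named, and a barrier is counted from the minimum at the reactant end of the path. For the climb from the cyano isomer to the saddle point, keeping the structures of the saddle point and of the minima on both sides as B3LYP-D3(BJ)/def2-SVP gave them, the barrier in electronic energy above the minimum at the reactant end of the path in the gas phase is 52.2 kcal/mol at B3LYP-D3(BJ)/def2-SVP, 52.2 kcal/mol at B3LYP/def2-SVP, 48.0 kcal/mol at M06-2X/def2-TZVP and 47.4 kcal/mol at ωB97M-V/def2-TZVP.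

The reaction energies are taken in the same order of levels. The geometry's own level yields a reaction energy of 15.4 kcal/mol in electronic energy between the minima at the two ends of the path at B3LYP-D3(BJ)/def2-SVP in the gas phase. Leaving the dispersion term aside, one obtains a reaction energy of 15.6 kcal/mol in electronic energy between the minima at the two ends of the path at B3LYP/def2-SVP//B3LYP-D3(BJ)/def2-SVP in the gas phase. Next comes a reaction energy of 14.8 kcal/mol in electronic energy between the minima at the two ends of the path at M06-2X/def2-TZVP//B3LYP-D3(BJ)/def2-SVP in the gas phase. The fourth value is a reaction energy of 15.1 kcal/mol in electronic energy between the minima at the two ends of the path at ωB97M-V/def2-TZVP//B3LYP-D3(BJ)/def2-SVP in the gas phase.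

There remain the shifts of the barrier for this one saddle point. For the first of the single-point levels, set against B3LYP-D3(BJ)/def2-SVP, B3LYP/def2-SVP//B3LYP-D3(BJ)/def2-SVP moves the barrier, counted from the minimum at the reactant end of the path, by 0.0 kcal/mol, which counts as about the same, both in electronic energy in the gas phase. For the second, set against B3LYP-D3(BJ)/def2-SVP, M06-2X/def2-TZVP//B3LYP-D3(BJ)/def2-SVP lowers the barrier, counted from the minimum at the reactant end of the path, by 4.2 kcal/mol, both in electronic energy in the gas phase. For the third, set against B3LYP-D3(BJ)/def2-SVP, ωB97M-V/def2-TZVP//B3LYP-D3(BJ)/def2-SVP lowers the barrier, counted from the minimum at the reactant end of the path, by 4.8 kcal/mol, both in electronic energy in the gas phase.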